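Start with what hangs on the reacting atoms in the drawing: `Clc1ccccc1[C:2]([CH:5]=[C:4]=[O:9])=[O:3].CO[C:6]#[CH:8]>>CO[c:6]1[o:3][c:2](-c2ccccc2Cl)[cH:5][c:4](=[O:9])[cH:8]1`.

As drawn, from left to right, this step is a [4+2] cycloaddition of an alpha-oxoketene with an alkyne to a 4H-pyran-4-one.

The left-hand molecule has a three-carbon chain. C2 is a ketone carbon, double-bonded to O3 and carrying a chlorophenyl ring with the chlorine ortho to the point of attachment. C2 is joined to C5, a carbon with one hydrogen, and C5 is double-bonded to C4, the ketene carbon, which is double-bonded to O9. The reacting chain therefore runs O3, C2, C5, C4, with an oxygen at one end and the ketene carbon at the other.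

The right-hand molecule is a terminal alkyne with C6-C8 as its triple bond. C6 carries a methoxy group through its oxygen, and C8 carries one hydrogen. The methoxy group therefore sits on the carbon that meets O3, and the hydrogen on the carbon that meets C4.

Two bonds form: O3-C6 and C4-C8. O3-C2 drops to a single bond. C5-C4 drops to a single bond. C2-C5 rises to a double bond. C6-C8 drops to a double bond. O9-C4 is drawn double on both sides of the arrow.

What is new in the product is a six-membered ring of one oxygen and five carbons. O3 is now the ring oxygen between C2 and C6, C6 bears the methoxy group, C2 the chlorophenyl ring, C4 the carbonyl oxygen O9, and C5 and C8 one hydrogen each.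

Gas phase, electronic energies, barriers from the separated molecules; the geometries come from B3LYP-D3(BJ)/def2-SVP. At B3LYP/def2-SVP this step's barrier is 8.5 kcal/mol, at B3LYP-D3(BJ)/def2-SVP 2.8 kcal/mol: a move by -5.7 kcal/mol. The 127 steps of its class computed alike show -6.0 kcal/mol in the median for that change, eight of ten between -6.9 kcal/mol and -5.2 kcal/mol: this step lies inside that span. Add the class's median to a barrier at B3LYP/def2-SVP: in eight of ten or more of these steps the sum lay within 0.9 kcal/mol of the barrier at B3LYP-D3(BJ)/def2-SVP; on a next step of the class allow for as much. For this step too the sum came within the allowance: 2.5 kcal/mol, 0.3 kcal/mol from its barrier at B3LYP-D3(BJ)/def2-SVP; without the median added the miss is 5.7 kcal/mol; this step is one of the 127 steps counted.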